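At the reactant end stand two molecules, and the reaction as drawn is `CO[B:3](OC)[CH2:2]/[CH:8]=[CH:9]\C.C[CH:6]=[O:4]>>CO[B:3](OC)[O:4][C@@H:6](C)[C@H:9](C)[CH:8]=[CH2:2]`. The step drawn here, read from left to right, is an allylboration of an aldehyde.

In the boron compound, B3 carries two methoxy groups and is bonded to the methylene carbon C2. C2 is joined to C8, and C8 carries a double bond to C9, which bears a methyl group. In the aldehyde, C6 bears a methyl group and a hydrogen and is double-bonded to O4.

Two bonds form: C9-C6 joins the two carbon skeletons, and B3-O4 ties boron to the aldehyde oxygen. C2-B3 breaks. C8-C2 rises to a double bond, C9-C8 drops to a single bond, and O4-C6 drops to a single bond. In the product as drawn, B3 carries three oxygen atoms, C2 is a terminal methylene, and C6 and C9 are both stereocentres. The atoms B3, C2, C8, C9, C6 and O4 make up the ring of six atoms at the transition state, a chair.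

Energies and bond orders along the path come next. Unless something else is named, an energy here is an electronic energy at B3LYP-D3(BJ)/def2-SVP in the gas phase, and a barrier is counted from the complex of the two partners. By bond order is meant the Wiberg bond order in the IAO basis, by charge the IAO charge. The atoms to watch are C9 and C6, B3 and O4, and C2 and B3, the three pairs of the bonds that form or break. At 25% of the stretch of the path in which the bonds change the electronic energy at B3LYP-D3(BJ)/def2-SVP in the gas phase is 8.2 kcal/mol above the complex of the two partners, with C9-C6 at 2.63 Å (bond order 0.08), B3-O4 at 1.89 Å (0.35), C2-B3 at 1.64 Å (0.86).

How high is the climb? The calculation gives a barrier of 10.8 kcal/mol in electronic energy above the complex of the two partners at B3LYP-D3(BJ)/def2-SVP in the gas phase. Beside it stands a barrier of 13.9 kcal/mol in electronic energy above the complex of the two partners at ωB97M-V/def2-TZVP//B3LYP-D3(BJ)/def2-SVP in the gas phase.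

Where does the transition state lie? The transition state lies at 48% of the stretch of the path in which the bonds change, and judged by how far the bond changes have come, the transition state is early.

Which of the bonds has come further at the transition state? At the transition state, C9-C6 is less advanced than B3-O4, and B3-O4 is further along than C2-B3 at the transition state.

Do the bonds change together or one after the other? Along the path C2-B3 lags behind B3-O4. B3-O4 is half changed at 42% of the stretch of the path in which the bonds change, and C2-B3 is half changed at 65% of that stretch. For the new bond between the two carbon skeletons, C9-C6 is half changed at 60% of that stretch.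

How many stages does the path have? The path runs in one stage.

The same three bonds, C9-C6, B3-O4 and C2-B3, are the ones to read once more. At 99% of the stretch of the path in which the bonds change the electronic energy at B3LYP-D3(BJ)/def2-SVP in the gas phase is 18.1 kcal/mol below the complex of the two partners, with C9-C6 at 1.57 Å (bond order 0.93), B3-O4 at 1.38 Å (1.07), C2-B3 at 2.37 Å (0.11). At 99% of that stretch the path is not yet at its end: the energy there lies 13.9 kcal/mol above the minimum at the product end of the path. The computed step has a -32.0 kcal/mol reaction energy in electronic energy between the minima at the two ends of the path at B3LYP-D3(BJ)/def2-SVP in the gas phase.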